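`[CH2:2]=[O+:5][O-:4].CN(C)[CH:8]=[CH2:7]`

C2-C8 forms and O4-C7 forms: two new bonds, and the drawing demands both. C2-O5 drops to a single bond, and C8-C7 drops to a single bond. A sceptic checks each label against the structures, and here is the reaction as drawn: `[CH2:2]=[O+:5][O-:4].CN(C)[CH:8]=[CH2:7]>>CN(C)[C@@H:8]1[CH2:2][O:5][O:4][CH2:7]1`.

The step drawn here, read from left to right, is a 1,3-dipolar cycloaddition of a carbonyl oxide to an alkene.

Check the left side atom by atom. The carbonyl oxide `[CH2:2]=[O+:5][O-:4]` is a chain of three heavy atoms: C2, the carbon, is doubly bonded to O5, the middle atom, and O5 carries O4, the terminal oxygen. The alkene `[CH2:7]=[CH:8]N(C)C` has C8, which bears the dimethylamino group, doubly bonded to C7, a methylene end. Now check the right side. The product `CN(C)[CH:8]1[CH2:2][O:5][O:4][CH2:7]1` has C2 joined to C8 and O4 joined to C7, while O5 and O4 remain bonded to each other. The dimethylamino group remains on C8. The ring of that molecule has five members, two of them neighbouring oxygens. The drawing gives connections alone. Distances, heights and timing have to come from the calculation.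

The level is B3LYP-D3(BJ)/def2-SVP in the gas phase and the energies are given in electronic energy, unless something else is named; a barrier is counted from the complex of the two partners. Bond orders are Wiberg bond orders in the IAO basis.

How far apart do C2 and C8 stand on the climb, and how far apart O4 and C7? At 24% of the stretch of the path in which the bonds change the electronic energy at B3LYP-D3(BJ)/def2-SVP in the gas phase is 4.5 kcal/mol above the complex of the two partners, with C2-C8 at 2.56 Å (bond order 0.14), O4-C7 at 2.45 Å (0.14). Where does the transition state lie? The transition state comes at 41% of the stretch of the path in which the bonds change. How high is the barrier at that saddle point? The calculation gives a barrier of 5.9 kcal/mol in electronic energy above the complex of the two partners at B3LYP-D3(BJ)/def2-SVP in the gas phase. Beside that figure stands a barrier of 8.5 kcal/mol in electronic energy above the complex of the two partners at ωB97M-V/def2-TZVP//B3LYP-D3(BJ)/def2-SVP in the gas phase.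

A single height says nothing on timing, and timing needs its own test. At the saddle point, which has come further, C2-C8 or O4-C7? At the transition state, C2-C8 and O4-C7 are about equally far along. How far have the bond changes come by then? Judged by how far the bond changes have come at the transition state, 27% on average (under 40% early, over 60% late), the transition state is early; the per cent of the stretch says where it lies on the way, which is another measure. And along the path, do C2-C8 and O4-C7 change together or one after the other? Along the path C2-C8 and O4-C7 change together. A sceptic wants a figure for each bond as well. At what share of the stretch is each new bond half changed? C2-C8 is half changed at 57% of the stretch of the path in which the bonds change, and O4-C7 is half changed at 58% of that stretch.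

What lengths and bond orders do C2-C8 and O4-C7 show at a point on the descent? At 98% of the stretch of the path in which the bonds change the electronic energy at B3LYP-D3(BJ)/def2-SVP in the gas phase is 40.0 kcal/mol below the complex of the two partners, with C2-C8 at 1.68 Å (bond order 0.90), O4-C7 at 1.56 Å (0.91). At 98% of that stretch the path is not yet at its end: the energy there lies 12.0 kcal/mol above the minimum at the product end of the path. The step comes with a -52.0 kcal/mol reaction energy in electronic energy between the minima at the two ends of the path at B3LYP-D3(BJ)/def2-SVP in the gas phase.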